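`CO[B:4](OC)[C@@H:2]1[CH:1]=[CH:8][C:9](c2ccco2)=[CH:7]1`

B4-C1 has to form and B4-C2 has to break. Drawn out, the step is `CO[B:4](OC)[C@@H:2]1[CH:1]=[CH:8][C:9](c2ccco2)=[CH:7]1>>CO[B:4](OC)[C@H:1]1[CH:2]=[CH:7][C:9](c2ccco2)=[CH:8]1`. As drawn, from left to right, this step is a [1,5]-sigmatropic shift of a boryl group around a cyclopentadiene ring. The two sides of this step are mirror images of one molecule, which a drawing without stereo marks does not show: the step is degenerate.

Looking at the drawing, boron bears two methoxy groups and starts on C2, and C9 bears a furan ring. The drawn ring holds five carbon atoms. Between the two sides, C2-C7 rises to a double bond and C8-C9 rises to a double bond, and C1-C8 drops to a single bond and C9-C7 drops to a single bond.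

How high is the climb for the boron to get from C2 to C1? And which figure deserves the name barrier, when one saddle point can be quoted in several kinds of energy and from different starting places?

Before any figure, the ground rules: barriers are counted from the reactant at its lowest located minimum; unless something else is named they are given in electronic energy, in the gas phase, at ωB97M-V/def2-TZVP//B3LYP-D3(BJ)/def2-SVP. For this shift the calculation finds a barrier in electronic energy above the reactant at its lowest located minimum at ωB97M-V/def2-TZVP//B3LYP-D3(BJ)/def2-SVP in the gas phase that comes to 15.8 kcal/mol. That bare figure is where I start, and I walk through the other kinds of energy one at a time.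

With zero-point energy in, the climb comes out as a barrier in electronic energy with zero-point energy above the reactant at its lowest located minimum at ωB97M-V/def2-TZVP//B3LYP-D3(BJ)/def2-SVP in the gas phase that comes to 14.6 kcal/mol. Going from electronic energy to electronic energy with zero-point energy at B3LYP-D3(BJ)/def2-SVP in the gas phase lowers the barrier, counted from the reactant at its lowest located minimum, by 1.2 kcal/mol. The enthalpy of activation is the heat taken up at constant pressure in going from the reactant to the saddle point. Next on the ladder comes a barrier in enthalpy above the reactant at its lowest located minimum at ωB97M-V/def2-TZVP//B3LYP-D3(BJ)/def2-SVP in the gas phase that comes to 14.5 kcal/mol.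

The kind I look for in any computational paper comes next, and the calculation lands on a barrier in free energy (harmonic, 1 atm) above the reactant at its lowest located minimum at ωB97M-V/def2-TZVP//B3LYP-D3(BJ)/def2-SVP in the gas phase that comes to 14.0 kcal/mol. Going from electronic energy to free energy (harmonic, 1 atm) at B3LYP-D3(BJ)/def2-SVP in the gas phase lowers the barrier, counted from the reactant at its lowest located minimum, by 1.8 kcal/mol. Treating the low modes differently brings in a barrier in free energy (low modes after Grimme, 1 atm) above the reactant at its lowest located minimum at ωB97M-V/def2-TZVP//B3LYP-D3(BJ)/def2-SVP in the gas phase that comes to 14.5 kcal/mol. Going from electronic energy to free energy (low modes after Grimme, 1 atm) at B3LYP-D3(BJ)/def2-SVP in the gas phase lowers the barrier, counted from the reactant at its lowest located minimum, by 1.3 kcal/mol.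

The standard state is the last thing to change, and I note it for anyone working in molar concentrations. Under that convention the calculation carries a barrier in free energy (harmonic, 1 M) above the reactant at its lowest located minimum at ωB97M-V/def2-TZVP//B3LYP-D3(BJ)/def2-SVP in the gas phase that comes to 14.0 kcal/mol. With the other low-mode treatment it carries a barrier in free energy (low modes after Grimme, 1 M) above the reactant at its lowest located minimum at ωB97M-V/def2-TZVP//B3LYP-D3(BJ)/def2-SVP in the gas phase that comes to 14.5 kcal/mol.

One question remains: from where does the count start? The minimum at the reactant end of the path is a starting point of its own. That count brings a barrier in electronic energy above the minimum at the reactant end of the path at ωB97M-V/def2-TZVP//B3LYP-D3(BJ)/def2-SVP in the gas phase that comes to 14.8 kcal/mol.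

Now, where does the step lead? The step ends with a reaction energy in electronic energy between the minima at the two ends of the path at ωB97M-V/def2-TZVP//B3LYP-D3(BJ)/def2-SVP in the gas phase that comes to 0.7 kcal/mol. The path also shows a reaction energy in electronic energy between the minima at the two ends of the path at B3LYP-D3(BJ)/def2-SVP in the gas phase that comes to 0.5 kcal/mol.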